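`COC(=O)C[N+:1]([BH-:6](C)C)=[C:4](C)C`

Question: what does exchanging the group on N1, (methoxycarbonyl)methyl for difluoromethyl, do to the step in which a boron-bound hydrogen moves?

Both reactions keep the same core. N1 is bonded to B6 and double-bonded to C4; B6 carries two methyl groups and H6, and C4 carries two methyl groups. The drawings place a formal positive charge on N1 and a formal negative charge on B6. The two reactions are `COC(=O)C[N+:1]([BH-:6](C)C)=[C:4](C)C>>COC(=O)C[N:1]([B:6](C)C)[CH:4](C)C` for the (methoxycarbonyl)methyl member and `C[BH-:6](C)[N+:1](C(F)F)=[C:4](C)C>>C[B:6](C)[N:1](C(F)F)[CH:4](C)C` for the difluoromethyl member. In each, H6 moves from B6 to C4: B6-H6 breaks, H6-C4 forms, and C4-N1 drops to a single bond.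

The one change is the group on N1. In one member, the carbon attached to N1 is a methylene carrying the ester group; in the other, that carbon carries two fluorine atoms and a hydrogen. N1 is neither end of the moving hydrogen's path, yet it is bonded to B6, which loses a bond, and to C4, which gains one. The changed group therefore stands next to both of these atoms, with N1 between. Three questions are open. How high is each barrier? How far have B6-H6 and H6-C4 come at each transition state, and what charges do the reacting atoms bear there? Where does each reaction end?

For the energies, unless something else is named, barriers are counted from the reactant at its lowest located minimum and given in electronic energy, in the gas phase, at ωB97M-V/def2-TZVP//B3LYP-D3(BJ)/def2-SVP. In the calculation, going from the difluoromethyl member to the (methoxycarbonyl)methyl member raises the barrier in electronic energy above the reactant at its lowest located minimum at ωB97M-V/def2-TZVP//B3LYP-D3(BJ)/def2-SVP in the gas phase by 2.2 kcal/mol, from 21.4 kcal/mol to 23.6 kcal/mol.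

Now the two transition states, for which by bond order is meant the Wiberg bond order in the IAO basis, by charge the IAO charge, at B3LYP-D3(BJ)/def2-SVP. Along the path, the transition state is early in both members. The bond to ask about next is B6-H6, whose boron atom is attached to N1, and then H6-C4, whose carbon atom is attached to N1. Set side by side, the two members are about the same in the mean share of their change in bond order that the two forming and breaking bonds have made, the charge on B6, the charge on H6, the charge on C4 and the synchronicity, all at the transition state.

The products are drawn with the former H6 on C4 and with B6 still bonded to N1 and its two methyl groups. Where does each member end in energy? The reaction energy in electronic energy between the reactant and the product, each at its lowest located minimum at ωB97M-V/def2-TZVP//B3LYP-D3(BJ)/def2-SVP in the gas phase for the difluoromethyl member, -36.4 kcal/mol, is lower than that for the (methoxycarbonyl)methyl member, -30.7 kcal/mol.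

The level used for the geometries offers a second view of the two barriers. There, the barrier in electronic energy above the reactant at its lowest located minimum at B3LYP-D3(BJ)/def2-SVP in the gas phase for the (methoxycarbonyl)methyl member, 24.4 kcal/mol, is higher than that for the difluoromethyl member, 20.7 kcal/mol.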